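`CCC(=O)[C:6](=[CH2:7])[CH2:8][N+:9](C)(C)[O-:5]>>CCC(=O)[C:6]([CH2:7][O:5][N:9](C)C)=[CH2:8]`

`CC(C)C[C:6](=[CH2:7])[CH2:8][N+:9](C)(C)[O-:5]>>CC(C)C[C:6]([CH2:7][O:5][N:9](C)C)=[CH2:8]`

The two reactions drawn here belong to one class: read from left to right, each is a [2,3]-Meisenheimer rearrangement of an allylic amine oxide.

What stays the same in both reactions is the reacting core. C7 is a terminal methylene joined by a double bond to C6, and C8 is a methylene that links C6 to N9. N9 carries two methyl groups and O5; it bears the positive formal charge, and O5 bears the negative one. In the propanoyl member and the isobutyl member alike, C7-O5 forms and C8-N9 breaks. In the same step, C7-C6 drops to a single bond and C6-C8 rises to a double bond.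

The one group that is changed stands on C6. The propanoyl member has a ketone there: the carbonyl carbon is bonded directly to C6 and carries an ethyl group. The isobutyl member has a methylene bonded to C6, and that methylene carries a carbon with two methyl groups. C6 itself gains no new neighbour and loses none; it stands next to C7, which gains a bond, and next to C8, which loses one. Each product is neutral: O5 is bonded to C7 and N9, N9 keeps its two methyl groups, and C8 is now the terminal methylene, double-bonded to C6.

Every barrier below is computed at B3LYP-D3(BJ)/def2-SVP in the gas phase; a barrier means, for both members, the height above the reactant at its lowest located minimum; gaps of 1.0 kcal/mol or less are left uncalled; both kinds of energy are computed on one set of geometries, optimised at B3LYP-D3(BJ)/def2-SVP, with the harmonic frequencies from there; for the free energies every molecule counts as an ideal gas at 1 atm and 298.15 K.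

In electronic energy one finds a barrier of 10.0 kcal/mol for the propanoyl member and of 15.1 kcal/mol for the isobutyl member; between the two lies a gap of 5.1 kcal/mol, the propanoyl member being the lower.

In free energy, the propanoyl member has a barrier of 9.6 kcal/mol and the isobutyl member one of 12.6 kcal/mol, a gap of 3.0 kcal/mol with the propanoyl member as the lower.

The propanoyl member's barrier moves by -0.4 kcal/mol from electronic energy to free energy, the isobutyl member's by -2.5 kcal/mol; the gap between the two, counted as the isobutyl member's barrier less the propanoyl member's, changes from +5.1 kcal/mol to +3.0 kcal/mol, by 2.1 kcal/mol.

Over 196 counted pairs, made of 103 reactions of this class, the same change of the kind of energy moves a barrier by 1.2 kcal/mol in the median and a pair's gap by 0.6 kcal/mol, sizes without sign; eight of ten gaps move by 1.0 kcal/mol or less; 110 of the pairs have a gap that is called in electronic energy: in free energy the order is kept in 94 of these, turned round in none and too close to call in 16; this pair is among those counted.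

Where a further pair of the class comes in, the estimate of the gap in free energy is the gap in electronic energy, to within 1.0 kcal/mol in eight cases of ten; against a gap's 0.6 kcal/mol, a barrier's own median move is 1.2 kcal/mol: twice as much or more; what is counted is what the change of the kind of energy does to a pair's gap, not the error of the harmonic treatment.

This pair's own move of the gap, 2.1 kcal/mol, lies beyond the 1.0 kcal/mol that covers eight cases of ten; and the order stands: the lower barrier is the propanoyl member's in electronic energy and in free energy.

How often such an estimate holds was counted on some computed cases of the class; for further cases it may hold less often.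

Outside that comparison, on the same geometries, the more reliable ωB97M-V/def2-TZVP gives electronic barriers of 17.3 kcal/mol for the propanoyl member and 25.4 kcal/mol for the isobutyl member.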